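In `C/[N+:2]([CH2-:5])=[CH:6]/C#N.CN(C)[CH:7]=[CH2:8]>>CN(C)[C@@H:7]1[CH2:5][N:2](C)[C@H:6](C#N)[CH2:8]1`, the bonds to be made are C6-C8 and C5-C7, and the drawing marks none as broken. As drawn, from left to right, this step is a 1,3-dipolar cycloaddition of an azomethine ylide to an alkene.

Which molecule brings C5 and C6? It is `[CH2-:5]/[N+:2](C)=[CH:6]\C#N`, an open chain of three atoms, C5, N2 and C6. N2 carries a methyl group and the formal positive charge and is drawn double to C6. C5 is a methylene end with the formal negative charge. C6 bears one hydrogen and the cyano group.

Which molecule brings C7 and C8? It is `[CH2:8]=[CH:7]N(C)C`, an alkene. C7 bears one hydrogen and the dimethylamino group, and C8 is a methylene end.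

What does the product look like? It is `CN(C)[C@H:7]1[CH2:8][C@@H:6](C#N)[N:2](C)[CH2:5]1`. C8-C7 drops to a single bond, the double bond at N2 is gone, and N2 and C5 carry no formal charge. C5, N2, C6, C8 and C7 make a five-membered ring, and C6 and C7 are drawn as stereocentres.

Barriers are heights above the separated molecules; the level is B3LYP-D3(BJ)/def2-SVP throughout, and the kind of energy is electronic; a solvent model enters by single points alone, on the geometries optimised in the gas phase. The barrier of this step is 4.5 kcal/mol in the gas phase, 6.7 kcal/mol in a conductor-like polarizable continuum model of toluene, and the shift is +2.2 kcal/mol. In the class as counted, 112 steps, the median of the shifts is +1.3 kcal/mol, and +1.0 kcal/mol to +1.9 kcal/mol is the span of eight in ten; this step, itself counted, lies above that span. Turning to a further step of this class, its barrier in the gas phase plus 1.3 kcal/mol stands for the one in the conductor-like model of toluene, the margin being 0.6 kcal/mol (so far does the span reach from its median); the margin is on the shift alone, not on how true the continuum model is. With this step's own numbers the rule reads 4.5 kcal/mol plus 1.3 kcal/mol, or 5.8 kcal/mol, beside 6.7 kcal/mol computed in the conductor-like model of toluene, a distance of 0.9 kcal/mol, outside the margin; with nothing added the gap would be 2.2 kcal/mol.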